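`COc1ccc([N+:3]([CH-:8][C:9](C)=[CH2:6])=[CH2:5])cc1`

Which bonds have to be made and broken here, and is C5-C6 the whole of it? Look at the step as drawn: `COc1ccc([N+:3]([CH-:8][C:9](C)=[CH2:6])=[CH2:5])cc1>>COc1ccc([N:3]2[CH:8]=[C:9](C)[CH2:6][CH2:5]2)cc1`. As drawn, from left to right, this step is a 1,5-electrocyclisation of a C-vinyl azomethine ylide.

Start on the left. What have you got there? You have an open chain with two formal charges: N3 is a positive nitrogen, and C8 is a negative carbon carrying one hydrogen. N3 is joined by a double bond to C5, a methylene end. C8 is joined by a single bond to C9, and C9 by a double bond to C6, the other methylene end. What else sits at these atoms? N3 carries a para-methoxyphenyl group, and C9 carries a methyl group.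

Now the right side. What is that molecule? It has a ring of five atoms, one nitrogen and four carbons, and it has no formal charge anywhere. Which bond is new? C5-C6 forms between the two methylene ends, and it closes the ring. Which bonds are gone? As drawn, no pair of atoms comes apart, and what is lost is two double bonds: N3-C5 drops to a single bond, and C9-C6 drops to a single bond. In the same step, C8-C9 rises to a double bond.

A reaction energy here is the product side's energy less the reactant side's, taken between the reactant and the product, each at its lowest located minimum; throughout this class one molecule becomes another; the level is B3LYP-D3(BJ)/def2-SVP in the gas phase, for geometries and harmonic frequencies too. A correction of +1.9 kcal/mol leads from this step's reaction energy of -43.1 kcal/mol in electronic energy to -41.2 kcal/mol with zero-point energy. Every vibration keeps some energy even at absolute zero, its zero-point energy; the number of molecules stays the same, so no free motion is traded for vibration: the correction comes from vibrations that have grown stiffer or softer. Over all 14,077 computed steps in which one molecule becomes another, whatever their class, none larger than 26 non-hydrogen atoms, 0.0 kcal/mol is the median correction, and from -0.9 kcal/mol to +1.8 kcal/mol lie four in five; for a step whose class is not counted, that gives: the electronic reaction energy as it stands, margin 1.8 kcal/mol. Set apart as this class, 124 counted steps show a median correction of +2.1 kcal/mol, with +1.8 kcal/mol to +2.5 kcal/mol for four in five; this step lies inside that range. The finer rule puts the reaction energy with zero-point energy of a further step of the class at its electronic reaction energy plus 2.1 kcal/mol, margin 0.4 kcal/mol, as far as that range reaches from the median; what the margin covers is the correction's spread, not the error of a reaction energy. Here the rule by the count of molecules leaves -43.1 kcal/mol as it stands, and the calculation gives -41.2 kcal/mol: a gap of 1.9 kcal/mol, outside that rule's margin of 1.8 kcal/mol. The class's rule yields -43.1 kcal/mol plus 2.1 kcal/mol, that is -41.0 kcal/mol, and leaves 0.2 kcal/mol to the computed -41.2 kcal/mol: inside the class's margin of 0.4 kcal/mol; here the class's rule comes nearer.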